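Look at what sits on the reacting atoms in `[CH:3]#[N+:7][CH2-:9].c1ccc(CC[C:8]#[CH:2])cc1>>c1ccc(CC[C:8]2=[CH:2][CH2:9][N:7]=[CH:3]2)cc1`. In the nitrile ylide `[CH:3]#[N+:7][CH2-:9]`, C3 bears one hydrogen and C9 bears two, with N7 between them; N7 carries a formal positive charge and C9 a formal negative charge. And the alkyne `[CH:2]#[C:8]CCc1ccccc1`? Its terminal carbon C2 bears one hydrogen, while C8 bears a chain of two methylene groups that ends in a phenyl ring. The step drawn here, read from left to right, is a 1,3-dipolar cycloaddition of a nitrile ylide to an alkyne. Which bonds must form? Two: C3-C8 joins the hydrogen-bearing end of the ylide to the chain-bearing alkyne carbon, and C9-C2 joins the methylene end of the ylide to the alkyne terminus. What happens to the alkyne unit? C8-C2, drawn as a triple bond in the alkyne, is drawn as a double bond in the product. What is new in the product `[CH:3]1=[N:7][CH2:9][CH:2]=[C:8]1CCc1ccccc1`? It has a five-membered ring with one nitrogen in it. N7 now has a double bond to C3 and no formal charge, and C9 is a neutral ring methylene.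

Barriers from the separated molecules, in electronic energy, in the gas phase, on geometries optimised at B3LYP-D3(BJ)/def2-SVP. The barrier of this step: 13.6 kcal/mol at B3LYP/def2-SVP; 5.4 kcal/mol at B3LYP-D3(BJ)/def2-SVP; the move, -8.2 kcal/mol. Eight of ten of the 143 steps of its class computed alike show a move between -9.1 kcal/mol and -5.2 kcal/mol, with a median of -6.3 kcal/mol: this step lies inside that span. Take the barrier at B3LYP/def2-SVP of a next step computed alike and add the median of its class; the barrier at B3LYP-D3(BJ)/def2-SVP should lie within 2.8 kcal/mol of that: of the steps counted, eight of ten or more bear that out. With nothing added this step's barriers at B3LYP/def2-SVP and at B3LYP-D3(BJ)/def2-SVP lie 8.2 kcal/mol apart; adding the median gives 7.3 kcal/mol and leaves 1.9 kcal/mol: within the allowance. The 143 steps counted do not include this step.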